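The bonds to make and break are read off the labels of this reaction: `C[N+:5]([CH-:7][C:1](C1CCC1)=[CH2:4])=[CH2:9]>>C[N:5]1[CH:7]=[C:1](C2CCC2)[CH2:4][CH2:9]1`. As drawn, from left to right, this step is a 1,5-electrocyclisation of a C-vinyl azomethine ylide.

C9-C4 is the one new bond to be made, and no bond has to be broken outright. Three further bonds change order in the same step: N5-C9 drops to a single bond, C1-C4 drops to a single bond, and C7-C1 rises to a double bond.

Take the reactant as drawn. N5 carries the formal positive charge and a methyl group, and that methyl group has no part in any of the bond changes. On one side N5 holds C9, a methylene end joined to it by a double bond. On the other side it holds C7, a carbon with one hydrogen and the formal negative charge. C7 is joined by a single bond to C1, and C1 carries the cyclobutyl group and a double bond to C4, the second methylene end. So the chain runs C9, N5, C7, C1, C4, five atoms in a row with a methylene at each end, and those two ends are the atoms that have to meet. The cyclobutyl group stays on C1 with its four-membered ring intact.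

The product is a neutral five-membered ring, closed through the new C9-C4 bond. N5 now bears three single bonds and no charge, C7 and C1 share the ring's one double bond, and C4 and C9 are ring methylenes.

Both barriers are electronic energies in the gas phase, counted from the reactant at its lowest located minimum, on geometries from B3LYP-D3(BJ)/def2-SVP. 11.8 kcal/mol at M06-2X/def2-TZVP, 10.2 kcal/mol at ωB97M-V/def2-TZVP: this step's barrier moves by -1.6 kcal/mol between the two. Its class, 49 steps computed alike, has a median of -1.7 kcal/mol for that change, with eight of ten from -2.4 kcal/mol to -1.4 kcal/mol: this step lies inside that span. For a next step of this class computed alike: add the class's median to the barrier at M06-2X/def2-TZVP and allow for 0.7 kcal/mol: in eight of ten or more of these steps the sum lay that near the barrier at ωB97M-V/def2-TZVP. On this step itself 11.8 kcal/mol with the median added gives 10.1 kcal/mol, 0.1 kcal/mol from the 10.2 kcal/mol at ωB97M-V/def2-TZVP: within that allowance; without the median added the miss is 1.6 kcal/mol; this step is itself among the 49 steps counted.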